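Bonds to make and break, read from `C[C:9]1=[CH:2][CH2:8][CH2:1][CH:13]=[C:6]1c1ccccn1.Cl[C:4]#[CH:5]>>C[c:9]1[cH:2][cH:8][cH:1][cH:13][c:6]1-c1ccccn1.Cl[CH:4]=[CH2:5]`: H8-C5 and H1-C4 form, H8-C8 and C1-H1 break. As drawn, from left to right, this step is a transfer of two hydrogens from a cyclohexadiene to an alkyne, drawn as one step. The cyclohexadiene `C[C:9]1=[CH:2][CH2:8][CH2:1][CH:13]=[C:6]1c1ccccn1` is a six-membered carbon ring whose double bonds are C9-C2 and C13-C6, linked to each other through the single bond C6-C9. The hydrogens that leave sit on neighbouring ring carbons: C8 and C1 are methylene carbons, joined by the single bond C8-C1, with H8 one of the pair on C8 and H1 one of the pair on C1. C8 is also bonded to C2, and C1 to C13. Beyond the methylene carbons, C2 and C13 each bear one hydrogen, C9 bears a methyl group, and C6 bears a pyridine ring, attached through the ring carbon next to the ring nitrogen. The alkyne `[CH:5]#[C:4]Cl` has the triple bond C5-C4, with chlorine on C4 and one hydrogen on C5. The two hydrogens go to different alkyne carbons: H8 to C5, H1 to C4. What is new in `C[c:9]1[cH:2][cH:8][cH:1][cH:13][c:6]1-c1ccccn1` is a benzene ring: C8-C1, C8-C2, C1-C13 and C6-C9 gain double-bond character, C9-C2 and C13-C6 become bonds of that ring, and C8 and C1 now bear one hydrogen each. In `[CH2:5]=[CH:4]Cl`, C5-C4 is a double bond, C4 bears chlorine and the former H1, and C5 bears two hydrogens, one of them the former H8. In this class two molecules meet at the saddle point; its barriers here are measured from the separated molecules, at B3LYP-D3(BJ)/def2-SVP, on that level's own geometries and harmonic frequencies, each gas ideal at 1 atm, 298.15 K. Zero-point energy, thermal enthalpy and entropy all change on the way up; the first two changes, and minus the temperature times the third, make the electronic barrier a free energy of activation. A barrier of 30.0 kcal/mol in free energy stands beside this step's electronic barrier of 22.4 kcal/mol: the correction is +7.6 kcal/mol. The entropy term alone comes to +11.0 kcal/mol: at the saddle point two molecules move as one unit, and free motion has turned into vibration. Over 46 counted steps of the class: a median correction of +7.6 kcal/mol, +7.1 kcal/mol to +9.1 kcal/mol for four in five; this step's correction lies inside that range. To estimate a further step of this class, add 7.6 kcal/mol to its electronic barrier and expect to be within 1.5 kcal/mol, as for at least four in five counted steps. On this step the rule predicts 30.0 kcal/mol, the calculation finds 30.0 kcal/mol, 0.0 kcal/mol away, inside the margin. With the geometries unchanged, a better level, ωB97M-V/def2-TZVP, gives this step an electronic barrier of 33.2 kcal/mol.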